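Groups first, from the drawing: `ClC(Cl)(Cl)[C:3]([O:4][C@H:9](c1ccccn1)[CH:7]=[CH2:6])=[NH:8]>>ClC(Cl)(Cl)[C:3](=[O:4])[NH:8][CH2:6]/[CH:7]=[CH:9]/c1ccccn1`. C3 carries the trichloromethyl group and is bonded to both O4 and N8, and N8 bears one hydrogen. O4 links C3 to C9, and C9 carries the pyridine ring and the vinyl group made of C7 and its terminal carbon C6.

The step drawn here, read from left to right, is a [3,3]-sigmatropic rearrangement of an allylic imidate to an amide (the Overman type).

N8-C6 forms and O4-C9 breaks in the same step. C3-O4 rises to a double bond while N8-C3 drops to a single bond. C9-C7 rises to a double bond and C7-C6 drops to a single bond. The reacting atoms O4, C3, N8, C6, C7 and C9 form a ring of six atoms at the transition state, in a chair.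

What should the structures alone lead one to expect? The forecaster reasoned that the trichloromethyl group would make O4 a better leaving group and would ease the cleavage of O4-C9. It reasoned that the pyridine ring should stabilize positive character developing at C9 as that bond loosens. The forecaster expected the ring to lower the barrier compared with a plain alkyl case. For the energy of the whole step, the forecaster reasoned that an amide should be more stable than the isomeric imidate because a carbon-oxygen double bond with nitrogen lone pair donation should beat a carbon-nitrogen double bond with oxygen donation. It expected the internal alkene conjugated with the pyridine ring to add further stabilization over the terminal unconjugated one.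

Before any energy, the level is ωB97M-V/def2-TZVP//B3LYP-D3(BJ)/def2-SVP in the gas phase, the energies are given in electronic energy and a barrier is counted from the reactant at its lowest located minimum, unless something else is named. The calculation gives a 32.8 kcal/mol barrier above the reactant at its lowest located minimum, in electronic energy at ωB97M-V/def2-TZVP//B3LYP-D3(BJ)/def2-SVP in the gas phase. The blind forecast of 26.0 kcal/mol for the barrier in electronic energy above the reactant at its lowest located minimum at ωB97M-V/def2-TZVP//B3LYP-D3(BJ)/def2-SVP in the gas phase lies 6.8 kcal/mol under the calculated value.

What happens to the number when the method changes? Level after level on the same structures (the saddle point and the minima on both sides, from B3LYP-D3(BJ)/def2-SVP), the barrier in electronic energy above the reactant at its lowest located minimum in the gas phase reads 25.2 kcal/mol at B3LYP-D3(BJ)/def2-SVP, 33.7 kcal/mol at M06-2X/6-311+G(d,p), 34.3 kcal/mol at M06-2X/6-31G(d), 28.6 kcal/mol at PBE0-D3(BJ)/def2-TZVP and 32.8 kcal/mol at ωB97M-V/def2-TZVP. Set against the geometry's own level, from B3LYP-D3(BJ)/def2-SVP to PBE0-D3(BJ)/def2-TZVP//B3LYP-D3(BJ)/def2-SVP the barrier, counted from the reactant at its lowest located minimum, rises by 3.4 kcal/mol; both barriers are in electronic energy in the gas phase. Next, from B3LYP-D3(BJ)/def2-SVP to M06-2X/6-311+G(d,p)//B3LYP-D3(BJ)/def2-SVP the barrier, counted from the reactant at its lowest located minimum, rises by 8.5 kcal/mol; both barriers are in electronic energy in the gas phase. The third comparison: from B3LYP-D3(BJ)/def2-SVP to M06-2X/6-31G(d)//B3LYP-D3(BJ)/def2-SVP the barrier, counted from the reactant at its lowest located minimum, rises by 9.1 kcal/mol; both barriers are in electronic energy in the gas phase.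

Continuum solvents come last. For the first one, at B3LYP-D3(BJ)/def2-SVP, in electronic energy, a conductor-like polarizable continuum model of toluene in place of the gas phase lowers the barrier, counted from the reactant at its lowest located minimum, by 1.2 kcal/mol. With the other model, at B3LYP-D3(BJ)/def2-SVP, in electronic energy, the SMD (solvation model based on density) continuum model of toluene in place of the gas phase lowers the barrier, counted from the reactant at its lowest located minimum, by 1.6 kcal/mol. Changing the solvent, at B3LYP-D3(BJ)/def2-SVP, in electronic energy, a conductor-like polarizable continuum model of acetonitrile in place of the gas phase lowers the barrier, counted from the reactant at its lowest located minimum, by 2.3 kcal/mol. And with the other model again, at B3LYP-D3(BJ)/def2-SVP, in electronic energy, the SMD (solvation model based on density) continuum model of acetonitrile in place of the gas phase lowers the barrier, counted from the reactant at its lowest located minimum, by 2.7 kcal/mol.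

Now where the step leads. The step has a -25.6 kcal/mol reaction energy between the minima at the two ends of the path, in electronic energy at B3LYP-D3(BJ)/def2-SVP in the gas phase. The path has a -20.9 kcal/mol reaction energy between the minima at the two ends of the path, in electronic energy at ωB97M-V/def2-TZVP//B3LYP-D3(BJ)/def2-SVP in the gas phase. The two species show a -20.5 kcal/mol reaction energy between the reactant and the product, each at its lowest located minimum, in electronic energy at ωB97M-V/def2-TZVP//B3LYP-D3(BJ)/def2-SVP in the gas phase. The blind forecast of -20.0 kcal/mol for the reaction energy in electronic energy between the reactant and the product, each at its lowest located minimum at ωB97M-V/def2-TZVP//B3LYP-D3(BJ)/def2-SVP in the gas phase lies 0.5 kcal/mol over the calculated value and counts as a hit.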